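`C[C:2](=O)[C:7](N)(N)[C:4](N)=[O:9]`

Four atoms make up the ring in which everything happens: C2, C7, C4 and O9. In the reactant `C[C:2](=O)[C:7](N)(N)[C:4](N)=[O:9]` three of the ring's edges are already bonds. C7 carries two amino groups and holds the acetyl carbon C2 on one side and the amide carbon C4 on the other, and C4 is doubly bonded to O9. The fourth edge, between C2 and O9, is open.

The product is `C[C:2](=O)[O:9][C:4](N)=[C:7](N)N`. Reading one drawing against the other gives the list of changes. C2-O9 forms, which closes the open edge. C7-C2 breaks, which opens an adjacent edge. C7-C4 rises to a double bond, and C4-O9 drops to a single bond. The acetyl group thus moves from carbon to oxygen across the ring, and its own carbonyl oxygen and methyl group stay where they are.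

That leaves several things open. Does the acetyl group travel in a single passage over one summit? Where on the way does the summit lie? How high is it? And where do the two bonds to C2 stand at chosen places on the way?

Two conventions come ahead of any number. On energies, barriers are counted from the minimum at the reactant end of the path; unless something else is named they are given in electronic energy, in the gas phase, at B3LYP-D3(BJ)/def2-SVP. On bonding, bond orders are Wiberg bond orders in the IAO basis.

On the form of the passage, the path runs in one stage.

Now the walk from the reactant end. The thing to watch is C2, held between the carbon it leaves and the oxygen it goes to. In the calculation, 24% into the stretch of the path in which the bonds change, the electronic energy at B3LYP-D3(BJ)/def2-SVP in the gas phase stands at 31.1 kcal/mol above the minimum at the reactant end of the path; C2-O9 is 2.01 Å long (bond order 0.20), C7-C2 is 1.84 Å long (0.70).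

Where does each of these two bonds pass the midpoint of its own change? The calculation has it that C7-C2 reaches half of its change at 42% of the stretch of the path in which the bonds change, and that C2-O9 reaches half of its change at 44% of that stretch.

Where is the summit? On this path the transition state lies at 46% of that stretch, and judged by how far the bond changes have come, the transition state is central.

How high is it? For the top of the path the calculation gives a 46.2 kcal/mol barrier in electronic energy above the minimum at the reactant end of the path at B3LYP-D3(BJ)/def2-SVP in the gas phase. On the same geometries, the second method gives a 50.1 kcal/mol barrier in electronic energy above the minimum at the reactant end of the path at ωB97M-V/def2-TZVP//B3LYP-D3(BJ)/def2-SVP in the gas phase.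

What remains is the far side of the summit. The place to look is again C2, now asking what still ties it to C7 and how close the link to O9 has come to an ester bond. There, 75% into the stretch of the path in which the bonds change, the electronic energy at B3LYP-D3(BJ)/def2-SVP in the gas phase stands at 34.4 kcal/mol above the minimum at the reactant end of the path; C2-O9 is 1.42 Å long (bond order 0.90), C7-C2 is 2.49 Å long (0.06).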